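How high is the barrier in this amide? Let us put the molecule on the board: `O=C(Nc1ccc(Cl)cc1)[C@@H]1[CH2:3][N:6]([CH2:4]CC1)[C:1](=[O:7])[c:5]1cc(cc[cH:2]1)C(=O)c1ccccc1`. The step is a turn about the carbon-nitrogen bond in a tertiary amide. We begin at the moving bond: C1 carries O7, bonds to N6 on one side and bonds to C5 of a benzene ring on the other. That benzene ring also holds a benzoyl group, and C2 is its ring carbon beside C5. N6 sits inside a piperidine ring, and its ring neighbours are the methylene carbons C3 and C4. The ring carbon beyond C3 bears a second amide, whose nitrogen carries a para-chlorophenyl group. Behind energies and structures stands OrbMol v2, a neural network potential. The drawing leaves us some questions. Which neighbour of N6 holds the side of O7 at each end of the motion? What do N6 and the C1-N6 bond look like at the top of the path? Does the benzene ring stay still while the amide group moves? Do start and end share one energy? We walk the path in order, beginning with the neighbours of N6. The side of O7 is held by C3 before the turn and by C4 after the turn. The dihedral angle O7-C1-N6-C4 moves from about 165° before the turn to 61° in the transition state and to about 5° after the turn, and the torsion angle O7-C1-N6-C3 reads -62° in the transition state, against about -5° before the turn and about -155° after the turn. At the transition state both groups on N6 lean toward O7, one on each face of the carbonyl plane. Next we read the bonds at the nitrogen. C1-N6 is 1.44 Å in the transition structure, against 1.36 Å before the turn and 1.37 Å after the turn. The total of the bond angles around N6 reads about 330° in the transition state, against 359° before the turn and 357° after the turn. OrbMol v2 imitates ωB97M-V in def2-TZVPD. C1-O7 is 1.22 Å before the turn, 1.21 Å in the transition state and 1.22 Å after the turn. Then we look along the bond from C1 to the benzene ring. A turn about C5-C1 comes with the motion. The tilt about C5-C1, counted from flat, is about 55° before the turn, about 0° in the transition structure and about 50° after the turn. That leaves the energies for the board. Values are gas-phase electronic energy, measured from the starting minimum. The path climbs to a saddle point 12.0 kcal/mol above the start. The path was followed from a single starting conformer. The end minus the start comes to 0.8 kcal/mol, and the two count as level. We add one last note beside the drawing. Just one of the two ways over the top was followed.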